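`CO[C:9]1=[CH:1][C:7](=O)[C@H:2]1C(F)(F)F>>CO/[C:9]([CH:1]=[C:7]=O)=[CH:2]\C(F)(F)F`

`CO[C:9]1=[CH:1][C:7](=O)[C@H:2]1CC#N>>CO/[C:9]([CH:1]=[C:7]=O)=[CH:2]\CC#N`

The two reactions drawn here belong to one class: read from left to right, each is an electrocyclic ring opening of a cyclobutenone to a vinylketene.

What stays the same in both: a four-membered carbon ring bearing a ketone and a methoxy group. Going round from the carbonyl carbon C7, there is a single bond to C1, a double bond from C1 to C9, a single bond from C9 to C2, and a single bond from C2 back to C7. C9 carries the methoxy group, and C1 and C2 each carry a hydrogen. The labels mean the same atoms in the trifluoromethyl member and the cyanomethyl member, and the bond changes are shared too. C7-C2 breaks, which opens the ring. C7-C1 rises to a double bond, C9-C2 rises to a double bond, and C1-C9 drops to a single bond.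

The one change is the group on C2. In the trifluoromethyl member it is a carbon bearing three fluorines; in the cyanomethyl member it is a methylene carrying a cyano group. Either way, it sits directly on a reacting atom, C2, the atom that loses its bond to C7. The products are open chains, with C7 as the ketene carbon at one end and the group on the alkene carbon C2 at the other.

The energies at both levels rest on the geometries optimised at B3LYP-D3(BJ)/def2-SVP; gaps of 1.0 kcal/mol or less are left uncalled; every barrier below is an electronic energy in the gas phase; both members' barriers are counted from the reactant at its lowest located minimum.

At B3LYP-D3(BJ)/def2-SVP, the trifluoromethyl member has a barrier of 22.2 kcal/mol and the cyanomethyl member one of 23.3 kcal/mol: the trifluoromethyl member has the lower barrier, by 1.1 kcal/mol.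

The barriers at ωB97M-V/def2-TZVP are 24.7 kcal/mol for the trifluoromethyl member and 26.7 kcal/mol for the cyanomethyl member: the two lie 2.0 kcal/mol apart, and the trifluoromethyl member has the lower barrier.

Set against B3LYP-D3(BJ)/def2-SVP, ωB97M-V/def2-TZVP moves the trifluoromethyl member's barrier by +2.5 kcal/mol and the cyanomethyl member's by +3.4 kcal/mol: the gap (the cyanomethyl member's barrier less the trifluoromethyl member's) goes from +1.1 kcal/mol to +2.0 kcal/mol and so moves by 0.9 kcal/mol.

For the 350 pairs counted in this class, which 307 reactions make up, a barrier's move has a median size of 3.1 kcal/mol, a gap's move one of 0.5 kcal/mol, and eight of ten gaps move by no more than 0.9 kcal/mol; 237 of the pairs have a gap that is called at B3LYP-D3(BJ)/def2-SVP: at ωB97M-V/def2-TZVP the order is kept in 192 of these, turned round in none and too close to call in 45; the count takes in this pair too.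

Should a further pair of this class come up, the gap at B3LYP-D3(BJ)/def2-SVP stands for the gap at ωB97M-V/def2-TZVP, give or take 0.9 kcal/mol in eight cases of ten; against a gap's 0.5 kcal/mol, a barrier's own median move is 3.1 kcal/mol: twice as much or more; what is counted is what the change of level does to a pair's gap, not the error of either level.

With 0.9 kcal/mol, the move of this pair's gap lies within the allowance of 0.9 kcal/mol; the order of the two holds, with the trifluoromethyl member the lower at B3LYP-D3(BJ)/def2-SVP as at ωB97M-V/def2-TZVP.

How often such an estimate holds was counted on some computed cases of the class; for further cases it may hold less often.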